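Problem. Methanimine `C=N` and the hydroxy imine `[H]/N=C/C(O)CC` are set to react as `[NH:5]=[CH2:2].[H]/N=C/[CH:3]([OH:4])[CH2:8]C>>[H]/N=C/[CH:3]=[O:4].C[CH2:8][CH2:2][NH2:5]`. How high is the barrier, and what kind of transition state does the step have? The answer is wanted in the following convention. The saddle point and the energies are the RGD1 data set's: electronic energies at B3LYP-D3/TZVP in the gas phase, each side as the set optimised it, each molecule on its own. The set assigned the saddle point to this reaction with a trained classifier and reports no path followed from it at a DFT level. Bond orders (Wiberg, IAO basis) and IAO charges are ours, at B3LYP-D3(BJ)/def2-SVP on the set's geometries.

Solution. The drawn structures fix the bookkeeping. C2-C8 forms and N5-H4 forms, while C8-C3 breaks and H4-O4 breaks. In the products C3-O4 rises to a double bond and C2-N5 drops to a single bond. The reacting atoms N5, C2, C8, C3, O4 and H4 close a ring of six atoms at the transition state.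

What does this ask of the atoms? The forecaster reasoned that moving a saturated alkyl carbon is the difficult part, because its orbital is directional. It reasoned that both carbon-carbon contacts of C8 would have to be long and weak at once. The ethyl group was expected to give no help to carbanion character on C8, and the neighbouring imine on C3 was expected to ease the barrier only slightly. The climb should therefore be high. The proton was expected to be the easy part, roughly shared between O4 and N5 but closer to N5 in its progress than C8 is to C2.

For the energy, the calculation finds a barrier of 56.2 kcal/mol above the separate reactants. The blind forecast of 39.0 kcal/mol for the barrier lies 17.2 kcal/mol under the calculated value. The balance of the two sides is a reaction energy that comes to -3.4 kcal/mol. The way back has a reverse barrier of 59.6 kcal/mol above the separate products.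

The geometry comes next. The optimised saddle point shows 2.49 Å for C2-C8 and 1.08 Å for N5-H4 and 2.18 Å for C8-C3 and 1.48 Å for H4-O4 at the transition state. On the carbon-carbon contact: the forecast of 2.25 Å for C2-C8 is 0.24 Å shorter than the calculated value. For the proton, the forecast of 1.30 Å for N5-H4 is 0.22 Å longer than the calculated value. How far has each bond changed? C2-C8 has made 29% of its change in bond order, and C8-C3 has made 55% of its change in bond order. N5-H4 has made 73% of its change in bond order, and H4-O4 has made 76% of its change in bond order. The four forming and breaking bonds have made 58% of their change in bond order on average.

In short: a barrier of 56.2 kcal/mol above the separate reactants at B3LYP-D3/TZVP; a central transition state.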